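The bonds to name in `C(/NCc1ccc(NS(C)(=O)=O)c(OC[CH:7]=[CH2:2])[c:9]1)(S)=N\Cc1ccc(C(C)(C)C)cc1>>[CH2:2]1[c:9]2c(OC[CH:7]1)c(NS(=O)(C)=O)ccc2CN/C(S)=N/Cc1ccc(C(C)(C)C)cc1` are C2-C9 and C2-C7. C2-C9 forms, and no bond is drawn as breaking. C2-C7, the double bond of the allyl group, drops to a single bond.

What sits on these atoms? C9 is a carbon of the ring that bears the allyl ether oxygen, and it is drawn with an open valence and no hydrogen. Its two ring neighbours are the carbon bonded to that oxygen and the carbon bearing the methylene group on nitrogen. C2 is the terminal methylene carbon of the allyl group. C7 is the inner carbon, with one hydrogen, joined to the oxygen through one further methylene group. The new ring therefore runs through C9, C2, C7, that methylene group, the oxygen and the ring carbon bonded to it. In the product, C7 carries the open valence.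

The step is an attack of an aryl radical on an allyl group that closes a six-membered ring.

How long is the double bond before the closure? The computation shows C2-C7 at 1.32 Å at the reactant end.

How close are C2 and C9 in the transition structure, and what has become of the double bond there? The optimised structure shows C2-C9 of length 2.29 Å in the transition structure, with C2-C7 at 1.35 Å at the saddle.

And once the ring is closed? The product has C2-C9 measuring 1.51 Å at the path's product end and C2-C7 measuring 1.49 Å at the product end.

That leaves the energy of the closure. Both geometries and energies were produced by the neural network potential OrbMol v2. For the numbers that remain, barriers count from the path's first minimum, as gas-phase electronic energy.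

How large is the barrier? The closure has a barrier of 6.5 kcal/mol. The path was followed from a single starting conformer.

And where does the step finish? The calculation puts it at a reaction energy of -34.5 kcal/mol, from the first minimum to the last. The potential was built to copy ωB97M-V with def2-TZVPD.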